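Which of the two molecules pays more to reach the transition state? I start from the drawing: `C[Si](C)(C)[N:8]=[N+:6]=[N-:7].CNC(=O)[CH:5]=[CH2:4]>>CNC(=O)[C@@H:5]1[N:8]([Si](C)(C)C)[N:6]=[N:7][CH2:4]1`. As drawn, from left to right, this step is a 1,3-dipolar cycloaddition of an azide to an alkene. Partner A is `C[Si](C)(C)[N:8]=[N+:6]=[N-:7]`, which bears N6, N7 and N8, and partner B is `[CH2:4]=[CH:5]C(=O)NC`, which bears C4 and C5.

I read the product. It holds a ring of five atoms: C5, N8, N6, N7 and C4. Two bonds must form, N8-C5 and N7-C4. N8-N6 drops to a single bond. C5-C4 drops to a single bond. N6-N7 is drawn double on both sides, and I give it no change of my own.

Now the groups. N8 carries the trimethylsilyl group. C5 carries the methylamide group. C4 is the methylene end, and N7 bears no group at all. The new bond N8-C5 joins the two atoms that bear groups. N7-C4 joins the two that bear none. That gives me my questions. Do the two new bonds have the same length at the transition state? How far has each come? How high is the climb, and where does it end?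

Lengths come next. N8-C5 at the transition state, 2.10 Å, is longer than N7-C4, 2.06 Å. The ring closes with N8-C5 measuring 1.47 Å at the product end of the path and N7-C4 measuring 1.48 Å.

Before I judge progress, I fix my terms: the charges are IAO charges and the bond orders are of Wiberg's kind, in the IAO basis, at B3LYP-D3(BJ)/def2-SVP. For the two new bonds, the bond order of N8-C5 at the transition state, 0.36, is smaller than that of N7-C4, 0.43. The drawn double bonds come next. The saddle point holds a bond order of 1.49 for N8-N6 at the transition state, a bond order of 1.48 for C5-C4 and a bond order of 2.02 for N6-N7. I take the position on the path from there: the two forming bonds have made 40% of their change in bond order on average. I commit to that: the transition state is early.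

Does an intermediate lie along the way? Along the path the bonds change in one stage. The optimised saddle point has a single imaginary frequency of 430i cm-1.

What happens to the charge at the two ends of N8-C5? The path has N8 with a charge of -0.51 e at the reactant end of the path and N8 with a charge of -0.41 e at the transition state. On the carbon side I find C5 with a charge of -0.16 e at the reactant end of the path and C5 with a charge of -0.15 e at the transition state.

Now the height. From here on, energies are given in electronic energy at ωB97M-V/def2-TZVP//B3LYP-D3(BJ)/def2-SVP in the gas phase and a barrier is counted from the complex of the two partners, unless something else is named. The calculation gives a barrier that comes to 24.8 kcal/mol in electronic energy above the complex of the two partners at ωB97M-V/def2-TZVP//B3LYP-D3(BJ)/def2-SVP in the gas phase.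

Back to my opening question, the price each partner pays. The electronic distortion energy of partner B at B3LYP-D3(BJ)/def2-SVP in the gas phase, 9.6 kcal/mol, is smaller than that of partner A, 26.1 kcal/mol. I set those costs beside the interaction between the partners. The 26.1 kcal/mol of electronic energy to distort partner A, the 9.6 kcal/mol of electronic energy to distort partner B and the electronic interaction energy of -24.0 kcal/mol between them add up to the barrier of 11.7 kcal/mol in electronic energy above the separated molecules at B3LYP-D3(BJ)/def2-SVP in the gas phase.

Where does the step end? It closes with a reaction energy that comes to -19.1 kcal/mol in electronic energy between the minima at the two ends of the path at ωB97M-V/def2-TZVP//B3LYP-D3(BJ)/def2-SVP in the gas phase.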